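`C/[N+:4]([O-:7])=[CH:6]/c1ccc(Cl)cc1.C1[CH:5]=[CH:8]1>>C[N:4]1[O:7][C@H:8]2C[C@H:5]2[C@H:6]1c1ccc(Cl)cc1`

`C/[CH:6]=[N+:4](/C)[O-:7].C1[CH:5]=[CH:8]1>>C[C@H:6]1[N:4](C)[O:7][C@H:8]2C[C@@H:5]12`

The pair shown is made of two reactions of a single class: from left to right as drawn, a 1,3-dipolar cycloaddition of a nitrone to an alkene each time.

One change between the two structures: the group on C6 is a 4-chlorophenyl ring in the 4-chlorophenyl member and a methyl group in the methyl member. Left-hand side, each time: a nitrone, where C6 is double-bonded to N4, N4 carries the positive charge and a methyl group, and O7 on N4 carries the negative charge; beside it stands an alkene whose double bond C5-C8 sits in a three-membered ring. Right-hand side, each time: one neutral molecule, a five-membered ring of N4, O7, C8, C5 and C6, fused to the three-membered ring at C5 and C8. New on the right are two bonds: C6-C5 forms and O7-C8 forms. C6-N4 drops to a single bond, and C5-C8 drops to a single bond; no bond breaks outright, and the two formal charges are gone. The changed group is bonded directly to C6 on both sides, so it sits on an atom whose bonds change: beside N4 on the left, between N4 and C5 on the right. In the 4-chlorophenyl member the chlorine stands further off, at the ring position opposite the carbon attached to C6.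

Neither the kind of energy nor the medium changes: each number is an electronic reaction energy in the gas phase; both reaction energies are defined alike: the difference between the separate, relaxed molecules of the two sides, with the left-hand side subtracted; structures are not part of the comparison: reactants and products are those optimised at B3LYP-D3(BJ)/def2-SVP for both levels; lower means further towards the negative; at 1.0 kcal/mol or less apart, two reaction energies are too close to call.

Taken at M06-2X/def2-TZVP, the reaction energy is -52.2 kcal/mol in the 4-chlorophenyl member's case and -54.3 kcal/mol in the methyl member's; the two differ by 2.1 kcal/mol, with the methyl member the lower.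

The reaction energies at ωB97M-V/def2-TZVP are -55.3 kcal/mol (the 4-chlorophenyl member) and -56.6 kcal/mol (the methyl member): a difference of 1.3 kcal/mol, and the methyl member lies lower.

The difference, the methyl member's reaction energy less the 4-chlorophenyl member's, is what a formal exchange would cost or give: the methyl member's reaction forwards together with the 4-chlorophenyl member's backwards.

The step from M06-2X/def2-TZVP to ωB97M-V/def2-TZVP changes the reaction energy of the 4-chlorophenyl member by -3.1 kcal/mol and that of the methyl member by -2.3 kcal/mol; the difference reads -2.1 kcal/mol at M06-2X/def2-TZVP and -1.3 kcal/mol at ωB97M-V/def2-TZVP and so changes by 0.8 kcal/mol.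

For this class the count runs over 278 pairs, which draw on 342 reactions: this change of level shifts a reaction energy by 1.5 kcal/mol and the difference within a pair by 0.4 kcal/mol, median sizes; in eight pairs out of ten the difference changes by at most 0.6 kcal/mol; a lower member can be named at M06-2X/def2-TZVP in 182 pairs: at ωB97M-V/def2-TZVP the same member is lower in 168, the other in none, and the call is too close in 14; that count includes this pair.

In the case of one more pair from this class, the difference at ωB97M-V/def2-TZVP can be put equal to the one at M06-2X/def2-TZVP, a rule that is off by 0.6 kcal/mol or less eight times out of ten; of the 182 ranked pairs the ranking survives in 168; the 0.4 kcal/mol of a difference compares with 1.5 kcal/mol for a reaction energy on its own: at least double; whether either level is right in itself, these counts do not say.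

Held against that rule, this pair's difference changes by 0.8 kcal/mol, outside the rule's 0.6 kcal/mol; and the methyl member keeps the lower reaction energy from M06-2X/def2-TZVP to ωB97M-V/def2-TZVP.

How often such an estimate holds was counted on some computed cases of the class; for further cases it may hold less often.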